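In the step `CO/[C:8](=[N:7]\C)[N-:3][N+:4]#[C:6]c1ccc(Br)cc1>>CO[c:8]1[n:7](C)[c:6](-c2ccc(Br)cc2)[n:4][n:3]1`, which bonds change between the labelled atoms, and what barrier does the calculation find for it?

The open chain of the reactant carries a methoxy group on C8, a methyl group on N7 and a para-bromophenyl ring on C6. C8 stands between N7, to which it is drawn with a double bond, and N3, to which it is drawn with a single bond. N3 bears the formal negative charge and N4 the formal positive charge, and N4 is joined to C6 by a triple bond, so the chain runs N7, C8, N3, N4, C6, with N7 and C6 at its two ends.

The step drawn here, read from left to right, is a ring closure of an N-imidoyl nitrile imine to a 4H-1,2,4-triazole.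

One bond forms: C6-N7 joins the two ends of that chain. Written with localised bonds, the product has these further changes: N3-C8 rises to a double bond, C8-N7 drops to a single bond, and C6-N4 is a double bond in place of a triple bond. The product carries no formal charges. What is new in it is a five-membered ring, in which N7 bears its methyl group and is bonded to both C6 and C8, C6 bears the para-bromophenyl ring, and C8 bears the methoxy group.

The class here is one where one molecule passes through the saddle point; the barriers stand above the reactant at its lowest located minimum, and B3LYP-D3(BJ)/def2-SVP, gas phase, supplied energies, geometries and harmonic frequencies. At absolute zero the vibrations still hold energy, the zero-point energy; its change up to the saddle point corrects the electronic barrier. This step's correction, -0.4 kcal/mol, is the barrier with zero-point energy, 5.2 kcal/mol, less the electronic barrier, 5.6 kcal/mol. Four in five of 65 counted steps of the class show a correction from -0.6 kcal/mol to -0.4 kcal/mol, median -0.5 kcal/mol; this step's correction lies at the upper end of that range. Taking 0.5 kcal/mol off the electronic barrier of each of these steps gave the one with zero-point energy to within 0.1 kcal/mol in at least four cases in five: the margin to keep. Here: 5.1 kcal/mol with the median correction, 5.2 kcal/mol by the calculation: 0.1 kcal/mol apart, inside the margin.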